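The bonds that have to be made in `COC[N:6]=[N+:2]=[N-:7].C[C:1]#[C:9]Br>>COC[n:6]1[n:2][n:7][c:9](Br)[c:1]1C` are N6-C1 and N7-C9; nothing is cleaved outright, and the three other bonds that change, N6-N2, N2-N7 and C1-C9, go down in order while their atoms stay joined. The two molecules are the azide `COCN=[N+]=[N-]` and the alkyne `CC#CBr`, and the product is `COCn1nnc(Br)c1C`. As drawn, from left to right, this step is a 1,3-dipolar cycloaddition of an azide to an alkyne.

In the azide, the chain of N6, N2 and N7 is drawn with a double bond from N6 to N2 and a double bond from N2 to N7, with N2 carrying the formal positive charge and N7 the formal negative charge. N6 is the substituted end of that chain. It bears a methoxymethyl group, whose methylene carbon stands directly on N6 and is joined to an ether oxygen, which carries a methyl group. N7 and N2 bear no substituent.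

In the alkyne, C1 and C9 are joined by a triple bond. C1 carries a methyl group and C9 carries a bromine atom, so each reacting carbon bears one substituent and neither bears hydrogen.

The reaction as drawn pairs the substituted nitrogen N6 with the methyl-bearing carbon C1, and the unsubstituted nitrogen N7 with the bromine-bearing carbon C9.

The product is a triazole whose ring, as drawn, has five atoms, running from N6 through N2, N7, C9 and C1 and back to N6. Every substituent stays where it stood: the methoxymethyl group on N6, the methyl group on C1 and the bromine atom on C9. The ring therefore places the methoxymethyl-bearing N6 beside the methyl-bearing C1, and the bromine-bearing C9 beside the unsubstituted N7. The formal charges of the azide are absent from the product as drawn.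

At the saddle point, the reacting atoms N6, N2, N7, C9 and C1 form a ring of five atoms.

At B3LYP-D3(BJ)/def2-SVP in the gas phase: electronic energies, counted from the complex of the two partners; a bond's progress is the share made of its change in Wiberg bond order between the path's two ends. 21.4 kcal/mol is the barrier, -72.0 kcal/mol the reaction energy. The saddle point in numbers: N6-C1 2.23 Å (bond order 0.25) and N7-C9 2.22 Å (bond order 0.27). At the saddle point the two forming bonds have come 20% of their way on the mean; its class, 145 steps computed alike, has a median of 22%, with eight of ten from 21% to 24%: this step lies at the lower edge of that span. Cut in two at their median reaction energy, -66.6 kcal/mol, these steps part so: the more downhill half has its saddle points at a median of 21%, the other half at 22%: in this class the two halves do not part clearly; this step is of the more downhill half. From class to class: of the 87 classes computed alike, the third whose median reaction energies are the most downhill (-107.9 kcal/mol to -31.5 kcal/mol) has its classes' saddle points at a median of 27%, the middle third 39%, the third at the uphill end (-9.5 kcal/mol to +39.7 kcal/mol) 51%; this step's class, at -66.6 kcal/mol, is of the first third; for related steps textbooks know this direction, the more downhill the earlier the saddle point, as the Hammond postulate.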